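On the heterocycle of `COc1ccc(-[c:3]2[n:8][n:9](C)[c:6](=O)[o:4]2)cc1`, C3 carries a methoxyphenyl group, with the methoxy group para to the point of attachment, N9 carries a methyl group, and C6 carries a carbonyl oxygen. The heterocycle has five ring atoms: two carbons, two nitrogens and one oxygen. The whole step as drawn is `COc1ccc(-[c:3]2[n:8][n:9](C)[c:6](=O)[o:4]2)cc1>>COc1ccc([C:3]#[N+:8][N-:9]C)cc1.O=[C:6]=[O:4]`. The step drawn here, read from left to right, is a loss of carbon dioxide from a 1,3,4-oxadiazol-2(3H)-one to a nitrile imine.

In the starting material, C3 is bonded to N8 and O4, C6 is bonded to N9 and O4, and N8 has no substituent of its own. Two bonds break, C3-O4 and N9-C6, and this opens the ring at two places. No bond appears between atoms that were apart on the starting side. The fragment that leaves, `O=[C:6]=[O:4]`, is carbon dioxide: C6 with O4 and the former carbonyl oxygen as its two partners, each joined to it by a double bond. C6-O4 rises to a double bond. The other product, `C[N-:9][N+:8]#[C:3]c1ccc(OC)cc1`, is an open chain that runs from the methoxyphenyl group through C3 and N8 to N9. C3-N8 rises to a triple bond. On the product side, C3 has only the aryl carbon and N8 as partners, and N9 has only N8 and its methyl carbon. N8 carries a formal plus charge and N9 a formal minus charge, and the starting heterocycle is drawn with no formal charges.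

Each reaction energy is taken between the separate, relaxed molecules of the two sides; the geometries come from B3LYP-D3(BJ)/def2-SVP and stay the same at both levels; all energies are electronic energies in the gas phase. This step's reaction energy reads 50.1 kcal/mol at B3LYP-D3(BJ)/def2-SVP and 53.5 kcal/mol at ωB97M-V/def2-TZVP; that is a shift of +3.4 kcal/mol. Over 111 counted steps of this class, the same change of level shifts the reaction energy by +4.0 kcal/mol in the median, by +3.3 kcal/mol to +4.9 kcal/mol in eight of ten; among those counted, this step lies inside that span. As to a further step of the class, the class's rule gives its reaction energy at ωB97M-V/def2-TZVP as the one at B3LYP-D3(BJ)/def2-SVP plus 4.0 kcal/mol, with a margin of 0.9 kcal/mol, as far as that span reaches from the median; such a margin covers the move from one level to the other and says nothing of the error left at the second. On this step: 50.1 kcal/mol plus 4.0 kcal/mol gives 54.1 kcal/mol, against 53.5 kcal/mol at ωB97M-V/def2-TZVP, 0.6 kcal/mol away, inside the margin.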